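The bonds to be made and broken are read off the reaction as drawn: `O=C[C@@]1(F)C[C@@H:3]2[C:5](=O)[O:1][C@H:9]1[CH:6]=[CH:7]2>>O=[C:5]=[O:1].O=C[C@@]1(F)C[CH:3]=[CH:7][CH:6]=[CH:9]1`.

As drawn, from left to right, this step is a retro-Diels-Alder loss of carbon dioxide from the bicyclic adduct of a 2-pyrone and an alkene.

Which bonds are gone on the product side? Two bonds break, C3-C5 and C9-O1, and both belong to the lactone bridge of the reactant, the two-atom link of C5 and O1 between the ring carbons C3 and C9.

Which bonds are new? No pair of atoms that is unbonded in the reactant is joined in the products. The new bonds are second bonds between atoms already linked.

What does the bridge become? C5 already carries a carbonyl oxygen, and O1-C5 rises to a double bond: these three atoms are the carbon dioxide on the right.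

What does the rest become? The reactant has its one carbon-carbon double bond between C7 and C6. C7-C6 drops to a single bond, C3-C7 rises to a double bond and C6-C9 rises to a double bond. The second product is a single six-membered carbocycle holding these two double bonds, with C7-C6 as the link between them.

What sits at the reacting atoms? C3 and C9 each carry one hydrogen and are stereocentres in the reactant. The ring carbon bonded to C9 bears a fluorine atom and an aldehyde group, and a methylene group stands next to C3.

Throughout this class one molecule becomes two; for both reaction energies the reactant side's energy is taken off the product side's: a difference between the separate, relaxed molecules of the two sides; a single level serves throughout, B3LYP-D3(BJ)/def2-SVP in the gas phase, for geometries and harmonic frequencies too.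

For this step the calculation gives a reaction energy of -6.6 kcal/mol in electronic energy and of -10.1 kcal/mol with zero-point energy: its correction is -3.5 kcal/mol.

The correction is a change in zero-point energy, the energy that every vibration keeps even at absolute zero: two molecules made from one have fewer vibrations together than the one had.

Taking every class together, over 8,144 computed steps in which one molecule becomes two, none larger than 24 non-hydrogen atoms, the corrections centre on a median of -3.8 kcal/mol, with four in five between -5.0 kcal/mol and -2.4 kcal/mol; a step of an unknown class can go by this: take 3.8 kcal/mol off its electronic reaction energy, give or take 1.4 kcal/mol.

Narrowed to this class (384 counted steps) the median correction is -3.6 kcal/mol and four in five fall between -3.8 kcal/mol and -3.1 kcal/mol; this step's own correction lies inside that range.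

On a further step of the class the estimate of the reaction energy with zero-point energy is its electronic reaction energy less 3.6 kcal/mol, give or take 0.5 kcal/mol (how far that range reaches from its median); the margins told here describe the correction's spread, not the reaction energy's accuracy.

Here the rule by the count of molecules yields -10.4 kcal/mol and the calculation -10.1 kcal/mol: a gap of 0.3 kcal/mol, inside that rule's margin of 1.4 kcal/mol.

By the class's rule the estimate is -6.6 kcal/mol less 3.6 kcal/mol, or -10.2 kcal/mol: a gap of 0.1 kcal/mol to the computed -10.1 kcal/mol, inside that rule's margin of 0.5 kcal/mol; the nearer estimate is the class's.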